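`C/[N+:3]([CH2-:6])=[CH:10]/[C:8](C)=[O:5].CC[C:7]#[CH:2]>>CC[C:7]1=[CH:2][CH2:6][N:3](C)[C@@H:10]1[C:8](C)=[O:5]`

`C/[N+:3]([CH2-:6])=[CH:10]/[C:8](C)=[O:5].CO[C:7]#[CH:2]>>CO[C:7]1=[CH:2][CH2:6][N:3](C)[C@H:10]1[C:8](C)=[O:5]`

Each of the two reactions drawn here, read from left to right, is a 1,3-dipolar cycloaddition of an azomethine ylide to an alkyne.

The ethyl member and the methoxy member use the same azomethine ylide. Its nitrogen N3 carries a methyl group, the methylene end C6 and a double bond to C10, with a formal plus charge on N3 and a formal minus charge on C6. C10 bears a hydrogen and an acetyl group, whose carbonyl carbon is C8 and whose oxygen is O5. The partner in each case is a terminal alkyne with the triple bond C7-C2, and C2 bears a hydrogen. In both reactions two bonds form, C10-C7 and C6-C2, and no bond breaks as drawn. The triple bond C7-C2 becomes a double bond, and the nitrogen-carbon double bond of the ylide is drawn single in the product. The one group that is changed stands on C7, an atom that gains a bond: an ethyl group in the ethyl member, and a methoxy group, joined through its oxygen, in the methoxy member. Each product is a dihydropyrrole, a five-membered ring of N3, C10, C7, C2 and C6, which keeps the methyl group on N3 and the acetyl group on C10.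

Electronic energy and the gas phase apply to every barrier here; gaps of 1.0 kcal/mol or less are left uncalled; each structure is the one optimised at B3LYP-D3(BJ)/def2-SVP, whatever the level of its energy; the zero of both barriers is the separated molecules.

The ethyl member comes to a barrier of 7.7 kcal/mol at M06-2X/def2-TZVP, the methoxy member to one of 5.7 kcal/mol; the gap is 2.0 kcal/mol, and the lower barrier is the methoxy member's.

The ethyl member's barrier stands at 7.2 kcal/mol and the methoxy member's at 4.9 kcal/mol at ωB97M-V/def2-TZVP; between the two lies a gap of 2.3 kcal/mol, the methoxy member being the lower.

The change from M06-2X/def2-TZVP to ωB97M-V/def2-TZVP moves the ethyl member's barrier by -0.5 kcal/mol and the methoxy member's by -0.8 kcal/mol; taken as the methoxy member's barrier less the ethyl member's, the gap is -2.0 kcal/mol at M06-2X/def2-TZVP and -2.3 kcal/mol at ωB97M-V/def2-TZVP, a move of 0.3 kcal/mol.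

Over 120 counted pairs, made of 121 reactions of this class, the median size of a barrier's move is 0.7 kcal/mol, that of a gap's move 0.2 kcal/mol; 0.3 kcal/mol or less is the move of eight gaps in ten; counted over the 74 pairs whose gap is called at M06-2X/def2-TZVP: the same order at ωB97M-V/def2-TZVP in 67, the other order in none, too close to call in 7; this pair is one of those counted.

If a further pair of this class is in question, the gap at M06-2X/def2-TZVP carries over to ωB97M-V/def2-TZVP as it is, within 0.3 kcal/mol in eight cases of ten; a single barrier is another matter: its median move, 0.7 kcal/mol, is at least twice the gap's, 0.2 kcal/mol; what is counted is what the change of level does to a pair's gap, not the error of either level.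

With 0.3 kcal/mol, the move of this pair's gap lies within the allowance of 0.3 kcal/mol; the methoxy member has the lower barrier at M06-2X/def2-TZVP and at ωB97M-V/def2-TZVP alike: the order holds.

How often such an estimate holds was counted on some computed cases of the class; for further cases it may hold less often.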